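How high is the barrier in this molecule? Before any energy, turn to the drawing and read it with care. Here it is: `COC(=O)c1ccc2c(c1)NC(=O)/C2=C(\Nc1c[cH:6][c:9](-[n:8]2[c:1]([CH2:2]N3CCN(C)CC3)cc[cH:5]2)[c:10]([CH3:4])c1)c1ccccc1`. A neural network potential named OrbMol v2 supplied the coordinates and energies. Begin at the far end, where a benzene ring with a methyl ester is fused to a lactam ring. That lactam ring carries an exocyclic double bond to a carbon holding a phenyl ring and an amino nitrogen, and that nitrogen leads on to a second benzene ring. Which bond moves? It is N8-C9, the single bond from the nitrogen of a pyrrole ring to C9 of that second benzene ring. No bond forms or breaks: this is a biaryl-type turn through the plane. You can picture the pyrrole ring swinging on one side of the axis while the benzene ring, with everything behind it, holds the other side. What sits beside that axis? Of the four atoms beside the axis, C1 bears a methylene carbon, C5 bears a hydrogen, C10 bears a methyl group and C6 bears a hydrogen. The methylene carbon on C1 carries a piperazine ring through one nitrogen, and the other nitrogen of that ring holds a methyl group.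

The drawing leaves open which atoms meet, how far the rings turn and what the axis does on the way. Which pairs meet? At the top of the barrier C1 faces C6 and C5 faces C10. How far do the ring planes turn? The angle between the two ring planes reads 2° at the top of the barrier, against about 80° in the starting form and about 75° in the final form. The dihedral angle C1-N8-C9-C10 is 180° at the top of the barrier. Now look at the hydrogens on those atoms. At the top of the barrier, where C1 meets C6, H2···H6 is down to 1.93 Å. Where C5 passes C10, the nearest approach is H5···H4 at 1.93 Å. What happens at the nitrogen and along the axis? The angle C1-N8-C9 passes from 125° through 129° at the top of the barrier to 125°. N8-C9 comes to 1.44 Å at the top of the barrier, against 1.43 Å in the starting form and 1.43 Å in the final form. The potential was built to copy ωB97M-V in def2-TZVPD. Now for the energies. Barriers start from the starting form, as gas-phase electronic energy. The passage costs a barrier of 15.5 kcal/mol. The path was traced from a single starting conformer. The end lies at 0.3 kcal/mol against the start, which counts as level. You can also picture the pyrrole ring going round the other way, with its substituted edge travelling by the methyl side. Only this passage was computed, not the one that brings C1 past C10.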